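Take the step as drawn, `C[C@:1]1(c2ccncc2)[CH:8]=[CH:3][CH2:2]1>>C/[C:1](c1ccncc1)=[CH:8]/[CH:3]=[CH2:2]`: a methyl group and a pyridine ring sit together on C1, and the other three ring carbons carry hydrogen alone. The step drawn here, read from left to right, is an electrocyclic ring opening of a cyclobutene. The ring on the left has four carbons, joined in the sequence C1, C8, C3, C2 and back to C1. C1 is the quaternary carbon of that ring: it bonds to the methyl carbon, to the pyridine ring, to C8 and to C2. These are four different partners, and the drawing of the reactant marks C1 as a stereocentre. The pyridine ring is joined through the carbon opposite its nitrogen, and that nitrogen carries no formal charge; both molecules are drawn neutral. C8 and C3 share the ring double bond and bear one hydrogen each. C2 is a methylene carbon with two hydrogens, and it lies between C3 and C1. C1 therefore has an alkene carbon on one side and a saturated carbon on the other.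

The changes stay among these four ring carbons. C1-C2 breaks, and the ring opens there. C1-C8 rises to a double bond. C3-C2 rises to a double bond. C8-C3 drops to a single bond. No atom enters or leaves, and the product is an open-chain diene, an isomer of the reactant. C1 now bears the methyl group, the pyridine ring and its double bond to C8, while C2 is a terminal methylene carbon. The drawing fixes the geometry at the new C1-C8 double bond: the methyl group stands across it from C3, and the pyridine ring stands on the side of C3.

Both barriers count from the reactant at its lowest located minimum, at B3LYP-D3(BJ)/def2-SVP, with geometries and harmonic frequencies of that level, as an ideal gas at 298.15 K and 1 atm; in this class one molecule passes through the saddle point. A Gibbs free energy of activation adds to the electronic barrier the changes in zero-point energy, thermal enthalpy and, times minus the temperature, entropy. The barrier goes from 32.4 kcal/mol in electronic energy to 30.6 kcal/mol in free energy: by -1.8 kcal/mol. Over 208 counted reactions of the class: a median of -1.8 kcal/mol, -2.5 kcal/mol to -1.3 kcal/mol for four in five; here it lies inside that range. Taking 1.8 kcal/mol off the electronic barrier of each of these reactions gave the one in free energy to within 0.7 kcal/mol in at least four cases in five: the margin to keep. Here: 30.6 kcal/mol with the median correction, 30.6 kcal/mol by the calculation: 0.0 kcal/mol apart, inside the margin.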